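`Fc1c(F)c(F)c([N:2]=[N+:8]=[N-:4])c(F)c1F.C1CC1[C:7]#[CH:9]`

Two bonds have to be made here, N2-C9 and N4-C7, and as drawn none has to be broken outright: `Fc1c(F)c(F)c([N:2]=[N+:8]=[N-:4])c(F)c1F.C1CC1[C:7]#[CH:9]>>Fc1c(F)c(F)c(-[n:2]2[n:8][n:4][c:7](C3CC3)[cH:9]2)c(F)c1F`. Read the structures from the left. The azide chain runs N2, N8, N4, with N2 on a benzene ring that carries five fluorines and N4 at the free end. The alkyne has two carbons: C9 is the end carbon with its hydrogen, and C7 carries the cyclopropyl ring. N2 ends up on C9 and N4 ends up on C7, so the chain and the alkyne close into a five-membered ring of N2, N8, N4, C7 and C9, with the cyclopropyl group on C7 and the hydrogen on C9. As drawn, from left to right, this step is a 1,3-dipolar cycloaddition of an azide to an alkyne.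

As someone who plans syntheses, I want two numbers from a calculation like this: the barrier and the reaction energy. The saddle point and the minima on both sides were optimised at B3LYP-D3(BJ)/def2-SVP. Every other level below is a single point on those structures. How high is the barrier at that level? What happens to the number when the basis set is swapped, when the functional is swapped, or when both are? And how large is the reaction energy at each level?

Unless something else is named, barriers are counted from the separated molecules and given in electronic energy, in the gas phase, at B3LYP-D3(BJ)/def2-SVP. I take the shifts before the barriers themselves. Start with a new basis set on the same functional: with B3LYP-D3(BJ)/def2-SVP as the reference, B3LYP-D3(BJ)/def2-TZVP//B3LYP-D3(BJ)/def2-SVP gives a barrier, counted from the separated molecules, that is 3.6 kcal/mol higher, in electronic energy in the gas phase. Then comes a new functional on the same basis set: with B3LYP-D3(BJ)/def2-SVP as the reference, PBE0-D3(BJ)/def2-SVP//B3LYP-D3(BJ)/def2-SVP moves the barrier, counted from the separated molecules, by no more than 0.2 kcal/mol, in electronic energy in the gas phase: the two values count as about the same. The last two levels differ from the reference in both functional and basis set. For the first of them, with B3LYP-D3(BJ)/def2-SVP as the reference, M06-2X/def2-TZVP//B3LYP-D3(BJ)/def2-SVP gives a barrier, counted from the separated molecules, that is 8.9 kcal/mol higher, in electronic energy in the gas phase. For the second, with B3LYP-D3(BJ)/def2-SVP as the reference, ωB97X-D/def2-TZVP//B3LYP-D3(BJ)/def2-SVP gives a barrier, counted from the separated molecules, that is 8.3 kcal/mol higher, in electronic energy in the gas phase.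

Now the barriers themselves, in the same order. The optimised saddle point carries a barrier that comes to 12.2 kcal/mol above the separated molecules, in electronic energy at B3LYP-D3(BJ)/def2-SVP in the gas phase. The single point with the new basis set returns a barrier that comes to 15.8 kcal/mol above the separated molecules, in electronic energy at B3LYP-D3(BJ)/def2-TZVP//B3LYP-D3(BJ)/def2-SVP in the gas phase. The one with the new functional returns a barrier that comes to 12.4 kcal/mol above the separated molecules, in electronic energy at PBE0-D3(BJ)/def2-SVP//B3LYP-D3(BJ)/def2-SVP in the gas phase. The next single point gives a barrier that comes to 21.1 kcal/mol above the separated molecules, in electronic energy at M06-2X/def2-TZVP//B3LYP-D3(BJ)/def2-SVP in the gas phase. The last of them gives a barrier that comes to 20.5 kcal/mol above the separated molecules, in electronic energy at ωB97X-D/def2-TZVP//B3LYP-D3(BJ)/def2-SVP in the gas phase.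

Now the reaction energies, for the whole change from the two starting molecules to the product, again in the same order. The calculation opens with a -70.4 kcal/mol reaction energy between the separate, relaxed molecules of the two sides, in electronic energy at B3LYP-D3(BJ)/def2-SVP in the gas phase. The new basis set brings a -62.6 kcal/mol reaction energy between the separate, relaxed molecules of the two sides, in electronic energy at B3LYP-D3(BJ)/def2-TZVP//B3LYP-D3(BJ)/def2-SVP in the gas phase. The new functional gives a -79.5 kcal/mol reaction energy between the separate, relaxed molecules of the two sides, in electronic energy at PBE0-D3(BJ)/def2-SVP//B3LYP-D3(BJ)/def2-SVP in the gas phase. The next single point has a -67.0 kcal/mol reaction energy between the separate, relaxed molecules of the two sides, in electronic energy at M06-2X/def2-TZVP//B3LYP-D3(BJ)/def2-SVP in the gas phase. The final one closes with a -69.8 kcal/mol reaction energy between the separate, relaxed molecules of the two sides, in electronic energy at ωB97X-D/def2-TZVP//B3LYP-D3(BJ)/def2-SVP in the gas phase.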